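Let us go through this step together, and you read it straight from the drawing: `CS(=O)(=O)/[CH:4]=[CH:8]/C.FC(F)(F)[C:5](=[O:2])[O:7][OH:1]>>CS(=O)(=O)[C@H:4]1[C@H:8](C)[O:1]1.FC(F)(F)[C:5]([OH:2])=[O:7]`.

As drawn, from left to right, this step is an epoxidation of an alkene by a peracid (the Prilezhaev reaction).

Which bonds have to be made, and which broken? C8-O1, C4-O1 and H1-O2 are new on the product side; O1-H1 and O1-O7 are gone. What are the molecules? On the left you have an alkene, with C4 and C8 joined by a double bond. C4 carries a methylsulfonyl group and one hydrogen, C8 a methyl group and one hydrogen. Beside it stands trifluoroperacetic acid. Its C5 carries a trifluoromethyl group, a double bond to O2 and a single bond to O7, and the chain runs on from O7 to O1 and ends in H1. What do you get on the right? One product is an epoxide: a three-membered ring of two carbons and one oxygen, with a methyl group on one ring carbon and a methylsulfonyl group on the other. The second product is trifluoroacetic acid. Where does each atom of the peracid end up? O1 leaves O7 and passes to the alkene carbons, and it bridges them. C8-C4 drops to a single bond. H1 passes from O1 to O2. C5-O2 drops to a single bond, and O7-C5 rises to a double bond. O2 is the hydroxyl oxygen of the acid, O7 its carbonyl oxygen.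

By reaction energy is meant the difference between the separate, relaxed molecules of the two sides; all energies are electronic energies in the gas phase; the two levels differ in how the energy is computed, not in the structures: the geometries are those of B3LYP-D3(BJ)/def2-SVP. From B3LYP-D3(BJ)/def2-SVP to B3LYP-D3(BJ)/def2-TZVP this step's reaction energy goes from -51.6 kcal/mol to -48.1 kcal/mol; that is a shift of +3.5 kcal/mol. Within the class, over 503 counted steps, the median shift is +2.8 kcal/mol, with eight of ten between +2.3 kcal/mol and +3.4 kcal/mol; among those counted, this step lies over that span. For a further step in this class, the estimate of the reaction energy at B3LYP-D3(BJ)/def2-TZVP is the value at B3LYP-D3(BJ)/def2-SVP plus 2.8 kcal/mol, give or take 0.6 kcal/mol, as far as that span reaches from the median; that margin is on the change of level alone. This step by the rule: -51.6 kcal/mol plus 2.8 kcal/mol comes to -48.8 kcal/mol; at B3LYP-D3(BJ)/def2-TZVP the calculation gives -48.1 kcal/mol, a gap of 0.7 kcal/mol, outside the margin.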